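Start with what sits on the reacting atoms in `C/[CH:5]=[CH:6]\[C:1](=[O:2])[N:4](C)C>>C[C@H:5]([CH:6]=[C:1]=[O:2])[N:4](C)C`. C1 is a carbonyl carbon: it bears O2 and the nitrogen N4, which carries two methyl groups, and it is joined to C6. C6 carries one hydrogen and is double-bonded to C5, and C5 carries one hydrogen and a methyl group. By its class are meant the steps of two public data sets, computed anew, that share its pattern of bonds formed, broken and changed in order between the same elements.

What do you have on the left, then? You have an open-chain unsaturated amide, the dimethylamide of a four-carbon acid. As drawn, the methyl group on C5 and the carbonyl carbon C1 stand on the same side of the C6-C5 double bond. One molecule goes in and one molecule comes out, so this is a rearrangement: no atom joins and no atom leaves.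

Which bonds change? Look at the nitrogen. N4-C1 breaks and N4-C5 forms, so the dimethylamino group passes from C1 to C5, two bonds along the chain. C6-C5 drops to a single bond, and C1-C6 rises to a double bond. C1-O2 is drawn as a double bond on both sides of the arrow. Count them up: one bond forms and one bond breaks.

And what is new on the right? You now have a ketene, with C1 double-bonded to both C6 and O2. C5 has become a stereocentre, bearing N4, a methyl group, a hydrogen and C6, and N4 is now an amine nitrogen. What shape do the reacting atoms take on the way? At the saddle point N4, C1, C6 and C5 form a ring of four atoms, and C1-O2 lies outside that ring.

Barriers from the minimum at the reactant end of the path, in electronic energy, in the gas phase, on geometries optimised at B3LYP-D3(BJ)/def2-SVP. The barrier of this step: 58.0 kcal/mol at M06-2X/def2-TZVP; 56.5 kcal/mol at ωB97M-V/def2-TZVP; the move, -1.5 kcal/mol. That move has a median of -1.5 kcal/mol in its class (181 steps computed alike) and runs from -2.2 kcal/mol to -0.9 kcal/mol in eight of ten: this step lies inside that span. For a next step of this class computed alike: add the class's median to the barrier at M06-2X/def2-TZVP and allow for 0.7 kcal/mol: in eight of ten or more of these steps the sum lay that near the barrier at ωB97M-V/def2-TZVP. For this step the sum is 56.5 kcal/mol and the barrier at ωB97M-V/def2-TZVP 56.5 kcal/mol: 0.0 kcal/mol apart, within the allowance; without the median added the miss is 1.5 kcal/mol; this step is itself among the 181 steps counted.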